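`[NH2+]=[C-:3][N:8]=[O:5].C[C:4](C)=[CH2:2]`

Two bonds have to be made in this step: C4-C3 forms between the substituted alkene carbon and the carbanionic carbon, and C2-O5 forms between the methylene end and the nitroso oxygen. The reactants are `[NH2+]=[C-:3][N:8]=[O:5]` and `C[C:4](C)=[CH2:2]`. In the three-atom partner C3 carries a formal negative charge and is bonded to an iminium-type nitrogen on one side and to N8 on the other, while N8 is doubly bonded to O5. In the alkene C4 bears two methyl groups and C2 is a methylene carbon. As the two ends of each partner are joined, C4-C2 drops to a single bond, O5-N8 drops to a single bond, C3-N8 rises to a double bond, the bond from C3 to the iminium-type nitrogen drops to a single bond, and the product `C[C:4]1(C)[C:3](N)=[N:8][O:5][CH2:2]1` is a ring in which C4 is a quaternary carbon next to the carbon that holds the amino group. At the saddle point the reacting atoms C3, N8, O5, C2 and C4 form a ring of five atoms. The saddle point and the minima on both sides of it were optimised at B3LYP-D3(BJ)/def2-SVP in the gas phase; the other levels are single points on those structures. How high is the barrier, and how does its value depend on the level at which the energy is evaluated? The convention comes before any value: barriers are counted from the separated molecules; unless something else is named they are given in electronic energy, in the gas phase, at B3LYP-D3(BJ)/def2-SVP. What is the share of the dispersion term at the geometry's own level? According to the calculation, at B3LYP-D3(BJ)/def2-SVP, in electronic energy, the D3(BJ) dispersion term lowers the barrier, counted from the separated molecules, by 6.9 kcal/mol. What does the change to another level with a different basis set do? For one such level, set against B3LYP-D3(BJ)/def2-SVP, M06-2X/def2-TZVP//B3LYP-D3(BJ)/def2-SVP raises the barrier, counted from the separated molecules, by 8.1 kcal/mol, both in electronic energy in the gas phase. For the remaining level, set against B3LYP-D3(BJ)/def2-SVP, ωB97M-V/def2-TZVP//B3LYP-D3(BJ)/def2-SVP raises the barrier, counted from the separated molecules, by 5.1 kcal/mol, both in electronic energy in the gas phase. The barriers themselves stand side by side: keeping the structures of the saddle point and of the minima on both sides as B3LYP-D3(BJ)/def2-SVP gave them, the barrier in electronic energy above the separated molecules in the gas phase is 5.4 kcal/mol at B3LYP-D3(BJ)/def2-SVP, 12.3 kcal/mol at B3LYP/def2-SVP, 13.5 kcal/mol at M06-2X/def2-TZVP and 10.5 kcal/mol at ωB97M-V/def2-TZVP.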